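`[CH:5]#[N+:2][NH-:9].C/[CH:7]=[CH:1]/CC#N`

What happens to the barrier of this ring closure when the group on C1 is trifluoromethoxy instead of cyanomethyl?

Let us begin with the drawing. The cyanomethyl member runs `[CH:5]#[N+:2][NH-:9].C/[CH:7]=[CH:1]/CC#N>>C[C@H:7]1[NH:9][N:2]=[CH:5][C@@H:1]1CC#N`. The three-atom reactant `[CH:5]#[N+:2][NH-:9]` is common to both members, and the other reactant is the alkene `C/[CH:7]=[CH:1]/CC#N` or, in the second member, the alkene `C/[CH:7]=[CH:1]/OC(F)(F)F`. In both alkenes C7 carries a methyl group and C1 carries the group that varies. The bonds C5-C1 and N9-C7 form, and the five-membered ring of the product closes. The change sits directly on C1, an atom that gains a bond. In the cyanomethyl group a methylene stands between C1 and the cyano group. In the trifluoromethoxy group an oxygen is bonded to C1, and three fluorines sit on the carbon beyond it.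

Now, what might one foresee from these structures alone? The forecaster reasoned that the methylene would insulate the cyano group from the double bond. It expected that alkene to behave much like a plain dialkyl alkene. The forecaster reasoned that the fluorines would drain the oxygen lone pairs and leave a strong inductive pull. Such a pull should lower the frontier orbitals of the alkene and speed the approach of the other reactant. The forecaster expected the trifluoromethoxy member to have the lower barrier. It guessed a size for the gap as well.

Energies are given in electronic energy at ωB97M-V/def2-TZVP//B3LYP-D3(BJ)/def2-SVP in the gas phase and a barrier is counted from the separated molecules, unless something else is named. Taking the direction of the change, the blind forecast that the trifluoromethoxy member would have the lower barrier does not hold: the barrier in electronic energy above the separated molecules at ωB97M-V/def2-TZVP//B3LYP-D3(BJ)/def2-SVP in the gas phase for the trifluoromethoxy member, 10.7 kcal/mol, is higher than that for the cyanomethyl member, 7.6 kcal/mol. The blind forecast of 2.0 kcal/mol for the gap by which the trifluoromethoxy member would lie below the other, both barriers taken in electronic energy above the separated molecules at ωB97M-V/def2-TZVP//B3LYP-D3(BJ)/def2-SVP in the gas phase, came out 5.1 kcal/mol too large.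

In the calculation, the barrier in electronic energy above the separated molecules at ωB97M-V/def2-TZVP//B3LYP-D3(BJ)/def2-SVP in the gas phase of the trifluoromethoxy member lies 3.1 kcal/mol above that of the cyanomethyl member. For comparison, the barrier in electronic energy above the separated molecules at B3LYP-D3(BJ)/def2-SVP in the gas phase for the cyanomethyl member, 4.0 kcal/mol, is lower than that for the trifluoromethoxy member, 6.9 kcal/mol. Where the step ends, the reaction energy in electronic energy between the separate, relaxed molecules of the two sides at ωB97M-V/def2-TZVP//B3LYP-D3(BJ)/def2-SVP in the gas phase for the cyanomethyl member, -68.2 kcal/mol, and that for the trifluoromethoxy member, -67.5 kcal/mol, are about the same.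

Now let us look inside each transition state, bond by bond. By bond order is meant the Wiberg bond order in the IAO basis, by charge the IAO charge, at B3LYP-D3(BJ)/def2-SVP. The transition state is early in both members. Begin with the two new bonds, C5-C1 on the carbon that carries the group and N9-C7 on its neighbour. At the transition state of the cyanomethyl member, C5-C1 and N9-C7 are about equally far along. C5-C1 and N9-C7 are about equally far along at the transition state of the trifluoromethoxy member. Set side by side, the two members are about the same in the mean share of their change in bond order that the two forming bonds have made, the charge on C5, the charge on N9 and the synchronicity, all at the transition state.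

What differs lies on the two alkene carbons. The atom bearing the group is C1, and here the charge on C1 at the transition state of the cyanomethyl member, -0.16 e, is more negative than that at the transition state of the trifluoromethoxy member, 0.02 e. On C7, the carbon with the methyl group, the charge on C7 at the transition state of the cyanomethyl member, -0.11 e, is more positive than that at the transition state of the trifluoromethoxy member, -0.15 e.

Which of these charges goes along with the barrier in this pair?

In this pair the lower barrier in electronic energy above the separated molecules at ωB97M-V/def2-TZVP//B3LYP-D3(BJ)/def2-SVP in the gas phase goes with the less negative charge on C7 at the transition state.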